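In the reaction `c1ccc([C:4](=[O:8])[N-:7][N+:1]#[C:9]c2ccccc2)cc1>>c1ccc(-[c:4]2[o:8][c:9](-c3ccccc3)[n:1][n:7]2)cc1`, the carbonyl carbon C4 carries a phenyl ring and the oxygen O8, and its third neighbour is N7, which bears the formal negative charge. N7 is bonded to N1, which bears the formal positive charge, and N1 is joined by a triple bond to C9, the carbon that carries the second phenyl ring. Thus the chain O8, C4, N7, N1, C9 has an oxygen at one end and a carbon at the other, and the one new bond in the drawing is C9-O8. When it forms, a five-membered ring closes, with O8, C4, N7, N1 and C9 in it. In the drawn product, C4-O8 drops to a single bond, N1-C9 drops to a double bond and N7-C4 rises to a double bond. The step drawn here, read from left to right, is a ring closure of an N-acyl nitrile imine to a 1,3,4-oxadiazole.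

The saddle point of this step and the minima on both sides were optimised at B3LYP-D3(BJ)/def2-SVP in the gas phase, and every other level named below is a single point on those geometries. How high is the barrier, how far does its number differ from one level to the next, and what does the reaction energy come to at each level? Energies are given in electronic energy at B3LYP-D3(BJ)/def2-SVP in the gas phase, unless something else is named, and a barrier is counted from the reactant at its lowest located minimum.

The shifts are taken in the order of the level names, one basis set after another and then one functional after another. The series opens with a change of basis set: in electronic energy in the gas phase, the change from B3LYP-D3(BJ)/def2-SVP to B3LYP/6-31G(d)//B3LYP-D3(BJ)/def2-SVP moves the barrier, counted from the reactant at its lowest located minimum, by 0.7 kcal/mol, which counts as about the same (this shift includes the effect of dropping the dispersion correction). The dispersion term is counted separately: at B3LYP-D3(BJ)/def2-SVP, in electronic energy, the D3(BJ) dispersion term lowers the barrier, counted from the reactant at its lowest located minimum, by 1.2 kcal/mol. Next in the series of basis sets, in electronic energy in the gas phase, the change from B3LYP-D3(BJ)/def2-SVP to B3LYP-D3(BJ)/def2-TZVP//B3LYP-D3(BJ)/def2-SVP moves the barrier, counted from the reactant at its lowest located minimum, by 0.1 kcal/mol, which counts as about the same. Two other functionals remain. For the first of them, in electronic energy in the gas phase, the change from B3LYP-D3(BJ)/def2-SVP to M06-2X/def2-TZVP//B3LYP-D3(BJ)/def2-SVP raises the barrier, counted from the reactant at its lowest located minimum, by 1.9 kcal/mol. For the second, in electronic energy in the gas phase, the change from B3LYP-D3(BJ)/def2-SVP to PBE0-D3(BJ)/def2-TZVP//B3LYP-D3(BJ)/def2-SVP moves the barrier, counted from the reactant at its lowest located minimum, by 0.0 kcal/mol, which counts as about the same.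

What, then, are the barriers themselves, beginning with the level of the geometries? On the geometries optimised at B3LYP-D3(BJ)/def2-SVP, the saddle point's and those of the minima on both sides, the barrier in electronic energy above the reactant at its lowest located minimum in the gas phase comes to 6.5 kcal/mol at B3LYP-D3(BJ)/def2-SVP, 5.7 kcal/mol at B3LYP/6-31G(d), 7.7 kcal/mol at B3LYP/def2-SVP, 6.4 kcal/mol at B3LYP-D3(BJ)/def2-TZVP, 8.4 kcal/mol at M06-2X/def2-TZVP and 6.4 kcal/mol at PBE0-D3(BJ)/def2-TZVP.

Now the reaction energies, in the same sequence of levels. For the closure of the ring the calculation finds a -32.2 kcal/mol reaction energy in electronic energy between the separate, relaxed molecules of the two sides at B3LYP-D3(BJ)/def2-SVP in the gas phase. Next stand a -34.6 kcal/mol reaction energy in electronic energy between the separate, relaxed molecules of the two sides at B3LYP/6-31G(d)//B3LYP-D3(BJ)/def2-SVP in the gas phase and a -31.2 kcal/mol reaction energy in electronic energy between the separate, relaxed molecules of the two sides at B3LYP/def2-SVP//B3LYP-D3(BJ)/def2-SVP in the gas phase. After them comes a -31.3 kcal/mol reaction energy in electronic energy between the separate, relaxed molecules of the two sides at B3LYP-D3(BJ)/def2-TZVP//B3LYP-D3(BJ)/def2-SVP in the gas phase. The remaining two are a -37.5 kcal/mol reaction energy in electronic energy between the separate, relaxed molecules of the two sides at M06-2X/def2-TZVP//B3LYP-D3(BJ)/def2-SVP in the gas phase and a -37.2 kcal/mol reaction energy in electronic energy between the separate, relaxed molecules of the two sides at PBE0-D3(BJ)/def2-TZVP//B3LYP-D3(BJ)/def2-SVP in the gas phase.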